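`c1csc([C:3]#[N+:5][O-:9])c1.CC(C)[C:7]#[CH:6]`

Note to self: pin down what "the barrier" means for this one saddle point. Start with the drawing. On one partner, C3 carries the thiophene ring and is triple-bonded to N5. N5 carries O9, with the positive formal charge on N5 and the negative one on O9. On the other partner, C7 carries the isopropyl group, and C6, at the other end of the C7-C6 triple bond, carries a hydrogen.

The reaction as drawn is `c1csc([C:3]#[N+:5][O-:9])c1.CC(C)[C:7]#[CH:6]>>CC(C)[c:7]1[c:3](-c2cccs2)[n:5][o:9][cH:6]1`.

As drawn, from left to right, this step is a 1,3-dipolar cycloaddition of a nitrile oxide to an alkyne.

Reading the product: C3-C7 forms and O9-C6 forms, so two new bonds close a five-membered ring. The isopropyl group and the thiophene ring end up on neighbouring ring carbons, and the hydrogen stays on the carbon bonded to O9.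

Now the open questions. How high is the barrier? With two partners, is it counted from the separated molecules or from the complex they form, and how far apart do those two zeros lie? How far does the number move when the structures stay put and only the level changes?

Convention for these notes: unless something else is named, barriers are counted from the separated molecules and given in electronic energy, in the gas phase, at ωB97M-V/def2-TZVP//B3LYP-D3(BJ)/def2-SVP. The step faces a barrier that comes to 14.9 kcal/mol in electronic energy above the separated molecules at ωB97M-V/def2-TZVP//B3LYP-D3(BJ)/def2-SVP in the gas phase. Now swap the zero for the minimum where the two partners already sit together. The same saddle point then carries a barrier that comes to 20.0 kcal/mol in electronic energy above the complex of the two partners at ωB97M-V/def2-TZVP//B3LYP-D3(BJ)/def2-SVP in the gas phase.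

Next, the distance between the two zeros at the level that supplied the geometries. Counted from the complex of the two partners the barrier in electronic energy at B3LYP-D3(BJ)/def2-SVP in the gas phase is 6.6 kcal/mol higher than counted from the separated molecules. The depth of the complex is no sharp number here: in a double-zeta basis close partners borrow each other's basis functions, and that lowers both the complex and the transition state by a few kcal/mol against the separated molecules.

That settles the starting point, so on to the level of theory. What does each one give on identical structures? Keeping the structures of the saddle point and of the minima on both sides as B3LYP-D3(BJ)/def2-SVP gave them, the barrier in electronic energy above the separated molecules in the gas phase is 10.6 kcal/mol at B3LYP-D3(BJ)/def2-SVP, 14.7 kcal/mol at M06-2X/6-31G(d), 11.1 kcal/mol at PBE0-D3(BJ)/def2-SVP, 13.2 kcal/mol at PBE0-D3(BJ)/def2-TZVP and 14.9 kcal/mol at ωB97M-V/def2-TZVP.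

Each of these can also be set against the geometry's own level, one at a time. For the first comparison, in electronic energy in the gas phase, the change from B3LYP-D3(BJ)/def2-SVP to M06-2X/6-31G(d)//B3LYP-D3(BJ)/def2-SVP raises the barrier, counted from the separated molecules, by 4.1 kcal/mol. For the second, in electronic energy in the gas phase, the change from B3LYP-D3(BJ)/def2-SVP to PBE0-D3(BJ)/def2-SVP//B3LYP-D3(BJ)/def2-SVP moves the barrier, counted from the separated molecules, by 0.5 kcal/mol: the two values count as about the same. For the third, in electronic energy in the gas phase, the change from B3LYP-D3(BJ)/def2-SVP to PBE0-D3(BJ)/def2-TZVP//B3LYP-D3(BJ)/def2-SVP raises the barrier, counted from the separated molecules, by 2.6 kcal/mol.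

Last question: where does the step lead, once the ring has closed? The step has a reaction energy that comes to -77.5 kcal/mol in electronic energy between the minima at the two ends of the path at ωB97M-V/def2-TZVP//B3LYP-D3(BJ)/def2-SVP in the gas phase. The same path shows a reaction energy that comes to -72.2 kcal/mol in electronic energy between the minima at the two ends of the path at B3LYP-D3(BJ)/def2-SVP in the gas phase.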